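Student: How high is the climb for this step, `C[S:9]C(F)(F)F.N#Cc1ccc([C:2](=[O:7])[O:1][OH:3])cc1>>C[S@:9](C(F)(F)F)=[O:3].N#Cc1ccc([C:2]([OH:7])=[O:1])cc1`, and what does its transition state look like?

Tutor: Looking at the two structures, the forecaster thought that S9 would attack O3 along the axis of the O3-O1 bond. The forecaster reasoned that this bond would stretch and break, and that H3 would swing over to O7 as O3 departed.

Let us slow down and read the drawing before we go on. S9 carries a methyl group and a trifluoromethyl group. The other molecule has a benzene ring with a cyano group on the ring carbon opposite the one that bears C2. C2 bears O7 as its carbonyl oxygen and also bears O1. O1 is joined to O3, and O3 carries H3. The drawing has S9-O3 and H3-O7 forming, and O3-H3 and O3-O1 breaking, all in the same step. On the right-hand side, O1-C2 rises to a double bond and C2-O7 drops to a single bond.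

The step drawn here, read from left to right, is an oxidation of a sulfide or thiophene at sulfur by a peracid.

Partner A is `C[S:9]C(F)(F)F`, which bears S9, and partner B is `N#Cc1ccc([C:2](=[O:7])[O:1][OH:3])cc1`, which bears O1, C2, O3, H3 and O7.

Now the forecaster's reasoning on the height. The forecaster expected the trifluoromethyl group to drain electron density from S9. That should make the sulfur a much poorer nucleophile than in a dialkyl sulfide, and it should raise the barrier markedly. The forecaster argued that the cyano group would make the leaving fragment better and O3 more electrophilic. That effect should lower the barrier somewhat, and it should offset part of the loss at the sulfur. The forecaster expected a barrier clearly above that of a sulfide with two plain alkyl groups.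

On the geometry, the forecaster expected O3-O1 to be strongly stretched at the transition state, with the deactivated sulfur pulling it further. The proton should lag behind the heavy atoms, and H3 should stay essentially bonded to O3. Weighing these two bonds against each other, the forecaster concluded that the transition state would be central.

Now take the same questions to the calculation, one bond at a time. The path begins with an O3-O1 distance of 1.42 Å at the reactant end of the path, and the optimised saddle point has an O3-O1 distance of 1.87 Å at the transition state. The forecast of 1.95 Å for O3-O1 is 0.08 Å longer than the calculated value and counts as a hit.

Next comes the bond that carries the proton, with an O3-H3 distance of 0.99 Å at the reactant end of the path and then an O3-H3 distance of 1.02 Å at the transition state. The forecast of 1.03 Å for O3-H3 is 0.01 Å longer than the calculated value and counts as a hit.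

The two bonds being made appear in the same structure with an S9-O3 distance of 2.06 Å and an H3-O7 distance of 1.60 Å. At the other end of the path the same two bonds have an S9-O3 distance of 1.52 Å at the product end of the path and an H3-O7 distance of 1.01 Å.

Lengths alone give us only part of the story, so we need a measure of bonding as well. Charges are IAO charges and bond orders are Wiberg bond orders in the IAO basis, at B3LYP-D3(BJ)/def2-SVP. The saddle point has S9-O3 with a bond order of 0.50 at the transition state and O3-O1 with a bond order of 0.46. The two bonds around the proton show O3-H3 with a bond order of 0.70 and H3-O7 with a bond order of 0.16. In the carboxyl part, the calculation has O1-C2 with a bond order of 1.33 and C2-O7 with a bond order of 1.54.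

Measured against the whole path, S9-O3 has made 42% of its change in bond order, and O3-O1 has made 53% of its change in bond order. For the two bonds around the proton, O3-H3 has made 12% of its change in bond order, and H3-O7 has made 16% of its change in bond order. The four forming and breaking bonds have made 31% of their change in bond order on average. The blind forecast that the transition state would be central does not hold: the saddle point is early.

You may also ask about the sequence of events. The path runs in one stage, and along the path S9-O3 changes before O3-H3. Along the path O3-O1 changes before H3-O7, and along the path H3-O7 and O3-H3 change together.

Where does the charge go? Partner A has given up 0.48 e of charge at the transition state, and partner B has taken up 0.48 e of charge at the transition state. On the sulfur, the path begins with a charge of 0.12 e on S9 at the reactant end of the path, and the saddle point has a charge of 0.46 e on S9 at the transition state. For O1 the pair is a charge of -0.16 e on O1 at the reactant end of the path and a charge of -0.36 e on O1 at the transition state.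

Now the orbitals of the two separate partners. The gap from the HOMO of partner A to the LUMO of partner B at B3LYP-D3(BJ)/def2-SVP, 4.3 eV, is smaller than the gap from the HOMO of partner B to the LUMO of partner A at B3LYP-D3(BJ)/def2-SVP, 8.2 eV.

Energies come next. The level is ωB97M-V/def2-TZVP//B3LYP-D3(BJ)/def2-SVP in the gas phase and the energies are given in electronic energy with zero-point energy, unless something else is named; a barrier is counted from the complex of the two partners. Pulling each partner into its saddle-point shape has its price: the electronic distortion energy of partner B at B3LYP-D3(BJ)/def2-SVP in the gas phase, 30.7 kcal/mol, is larger than that of partner A, 1.2 kcal/mol. Against that price stands an electronic interaction energy of -21.7 kcal/mol between the two distorted partners at the transition state at B3LYP-D3(BJ)/def2-SVP in the gas phase. The step as a whole ends with a reaction energy of -44.5 kcal/mol in electronic energy with zero-point energy between the minima at the two ends of the path at ωB97M-V/def2-TZVP//B3LYP-D3(BJ)/def2-SVP in the gas phase.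

Now the height you asked about. The barrier in electronic energy with zero-point energy above the complex of the two partners in the gas phase, always with the saddle point and the minima on both sides as optimised at B3LYP-D3(BJ)/def2-SVP, comes to 17.0 kcal/mol at B3LYP-D3(BJ)/def2-SVP, 13.1 kcal/mol at B3LYP-D3(BJ)/def2-TZVP, 27.1 kcal/mol at M06-2X/6-311+G(d,p), 25.6 kcal/mol at ωB97X-D/def2-SVP and 23.8 kcal/mol at ωB97M-V/def2-TZVP. The blind forecast of 22.0 kcal/mol for the barrier in electronic energy with zero-point energy above the complex of the two partners at ωB97M-V/def2-TZVP//B3LYP-D3(BJ)/def2-SVP in the gas phase lies 1.8 kcal/mol under the calculated value and counts as a hit.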